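`CS[C:8](=[S:3])[O:6][c:4]1cccc(-c2cccnc2)c1`

The carbon C8 of `CS[C:8](=[S:3])[O:6][c:4]1cccc(-c2cccnc2)c1` carries three groups: a methylthio group, S3 as a doubly bonded sulfur, and O6 as a singly bonded oxygen. O6 joins C8 to C4, a carbon of a benzene ring whose two ring neighbours each bear hydrogen; the other substituent of that ring, a pyridine ring, stands meta to C4. In `CS[C:8]([S:3][c:4]1cccc(-c2cccnc2)c1)=[O:6]`, C4 is bonded to S3 and O6 is doubly bonded to C8. The reactant and the product are isomers, with the same atoms in a new arrangement. The step drawn here, read from left to right, is a 1,3 shift of an aryl group from oxygen to sulfur in O-aryl thiono compounds.

C4-S3 forms and C4-O6 breaks. O6-C8 gains double-bond character and C8-S3 drops to a single bond. Neither O6 nor S3 parts from C8 in the drawing. S3 and O6 both sit on C8, so the atom that C4 leaves and the atom that C4 reaches share one neighbour. The benzene ring, the pyridine ring and the bond joining them are drawn alike on both sides, as is the methylthio group, so the drawn change is confined to C4, O6, C8 and S3. What the structures leave open is the height of the climb, the place of the transition state on the path, and the energy of the product end relative to the reactant end.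

Charges are IAO charges and bond orders are Wiberg bond orders in the IAO basis. What follows is electronic energy at B3LYP-D3(BJ)/def2-SVP in the gas phase, with each barrier counted from the minimum at the reactant end of the path, wherever nothing else is named.

Taking C4 with its two partners S3 and O6, the point at 25% of the stretch of the path in which the bonds change has an electronic energy at B3LYP-D3(BJ)/def2-SVP in the gas phase of 31.5 kcal/mol above the minimum at the reactant end of the path, with 2.45 Å for C4-S3 (bond order 0.21), 1.65 Å for C4-O6 (0.73).

Where on the path does the transition state lie? The transition state comes at 47% of the stretch of the path in which the bonds change. How high does it stand? The calculation arrives at a 40.1 kcal/mol barrier above the minimum at the reactant end of the path, in electronic energy at B3LYP-D3(BJ)/def2-SVP in the gas phase, with a 41.5 kcal/mol barrier above the minimum at the reactant end of the path, in electronic energy at ωB97M-V/def2-TZVP//B3LYP-D3(BJ)/def2-SVP in the gas phase beside it. Is this transition state early, central or late? Early or late is judged here by the bond orders: on average the two forming and breaking bonds have come 53% of their way at the transition state (early under 40%, late over 60%), which makes it central; the place on the way, in per cent of the stretch, is a second measure. Along the path the bonds change in one stage.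

Turning again to C4 between S3 and O6, the point at 74% of the stretch of the path in which the bonds change has an electronic energy at B3LYP-D3(BJ)/def2-SVP in the gas phase of 28.6 kcal/mol above the minimum at the reactant end of the path, with 2.14 Å for C4-S3 (bond order 0.84), 2.11 Å for C4-O6 (0.11). The point at 74% of that stretch is not the path's end: its energy stands 42.6 kcal/mol above the minimum at the product end of the path. For the whole step the calculation gives a -14.0 kcal/mol reaction energy between the minima at the two ends of the path, in electronic energy at B3LYP-D3(BJ)/def2-SVP in the gas phase.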